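`C[Si](C)(C)C[C:3]1=[CH:1][C@H:4](C)[O:2]1>>C[Si](C)(C)C[C:3](/[CH:1]=[CH:4]/C)=[O:2]`

`C[C@@H:4]1[CH:1]=[C:3](C2CC2)[O:2]1>>C/[CH:4]=[CH:1]/[C:3](C1CC1)=[O:2]`

The two reactions drawn here belong to one class: read from left to right, each is a four-electron ring opening of a 2H-oxete.

The single change between the two structures is the group on C3: the (trimethylsilyl)methyl member carries a methylene linked to a silicon atom with three methyl groups, and the cyclopropyl member carries a cyclopropyl group. The atoms elsewhere are connected in the same way. Each reactant is a four-membered ring of three carbons and one oxygen, with one carbon-carbon double bond in the ring. Going round it, O2 is joined to C3, C3 to C1 by the double bond, C1 to C4, and C4 back to O2. C1 bears a hydrogen; C4 bears a hydrogen and a methyl group. In both reactions O2-C4 breaks and the ring opens. C3-C1 drops to a single bond, O2-C3 rises to a double bond, and C1-C4 rises to a double bond. The changed group stands on C3, next to O2, one end of the breaking bond; C3 keeps its three neighbours. Each product is an open-chain enone. The (trimethylsilyl)methyl member gives a ketone with its own group on one side of the carbonyl and a trans propenyl chain on the other, and the cyclopropyl member gives the matching cyclopropyl ketone.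

Each structure is the one optimised at B3LYP-D3(BJ)/def2-SVP, whatever the level of its energy; gaps of 1.0 kcal/mol or less are left uncalled; for either member a barrier is the height above the reactant at its lowest located minimum; electronic energy and the gas phase apply to every barrier here.

The (trimethylsilyl)methyl member's barrier stands at 22.7 kcal/mol and the cyclopropyl member's at 24.7 kcal/mol at B3LYP/def2-SVP; the gap is 2.0 kcal/mol, and the lower barrier is the (trimethylsilyl)methyl member's.

For the (trimethylsilyl)methyl member the barrier at B3LYP-D3(BJ)/def2-SVP is 22.3 kcal/mol, for the cyclopropyl member it is 24.2 kcal/mol: the two lie 1.9 kcal/mol apart, and the (trimethylsilyl)methyl member has the lower barrier.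

Set against B3LYP/def2-SVP, B3LYP-D3(BJ)/def2-SVP moves the (trimethylsilyl)methyl member's barrier by -0.4 kcal/mol and the cyclopropyl member's by -0.5 kcal/mol; taken as the cyclopropyl member's barrier less the (trimethylsilyl)methyl member's, the gap is +2.0 kcal/mol at B3LYP/def2-SVP and +1.9 kcal/mol at B3LYP-D3(BJ)/def2-SVP, a move of 0.1 kcal/mol.

Taking the counted pairs of the class together, 368 pairs of 264 reactions, barriers move by 0.5 kcal/mol in the median, gaps by 0.2 kcal/mol, each taken without its sign; in eight of ten pairs the gap moves by 0.4 kcal/mol at most; among the 294 pairs with a called gap at B3LYP/def2-SVP the order is the same at B3LYP-D3(BJ)/def2-SVP for 290, the other way round for none and too close to call for 4; this pair is among those counted.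

As for a further pair of this class, the estimate of the gap at B3LYP-D3(BJ)/def2-SVP is the gap at B3LYP/def2-SVP, to within 0.4 kcal/mol in eight cases of ten; the barriers themselves move at least twice as far: 0.5 kcal/mol in the median against 0.2 kcal/mol; how true either level is lies outside these numbers.

For this pair the gap's move is 0.1 kcal/mol: within the 0.4 kcal/mol that covers eight cases of ten; the (trimethylsilyl)methyl member has the lower barrier at B3LYP/def2-SVP and at B3LYP-D3(BJ)/def2-SVP alike: the order holds.

How often such an estimate holds was counted on some computed cases of the class; for further cases it may hold less often.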